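Before anything happens, which groups do you see on the reacting atoms in `C=[C:5]1C[C:3](O)=[C:1](C)[O:4]1>>C=[C:5]1C[C:3]1(O)[C:1](C)=[O:4]`? What changes in this step is this: a carbon-carbon bond forms, a carbon-oxygen bond breaks, a carbon-oxygen single bond becomes a double bond and a carbon-carbon double bond becomes a single bond; the class of this step holds steps that start from one molecule, taken from a public data set and computed anew, that share one pattern of such changes with it. The class takes in which changing bonds share an atom and leaves out all else in a structure; in size the members go up to 10 non-hydrogen atoms. Now read the reactant, `C=[C:5]1C[C:3](O)=[C:1](C)[O:4]1`, atom by atom. It is a five-membered ring made of O4, C1, C3, C5 and one methylene carbon, which stands between C3 and C5. C3 bears a hydroxyl group and is joined to C1 by the ring's carbon-carbon double bond. C1 bears a methyl group and is bonded to the ring oxygen O4. And C5, the other neighbour of O4, carries an exocyclic methylene group. Which bonds change, and between which atoms? C5-O4 breaks and C3-C5 forms. C1-O4 rises to a double bond, and C3-C1 drops to a single bond. At the saddle point, C1, C3, O4 and C5 form a ring of four atoms. What do you have at the end? The product is `C=[C:5]1C[C:3]1(O)[C:1](C)=[O:4]`, and what is new in it is a three-membered ring of carbons: C3, C5 and the methylene carbon. C3 now bears the hydroxyl group and an acetyl group, which is C1 with its methyl group and O4. C5 now bears C3 in place of O4. In this class one molecule passes through the saddle point; its barriers here are measured from the minimum at the reactant end of the path, at B3LYP-D3(BJ)/def2-SVP, gas phase, on that level's own geometries and harmonic frequencies. A barrier with zero-point energy is the electronic barrier plus the change in the energy that vibrations retain at absolute zero. -3.4 kcal/mol: that is the correction of this step, whose barrier is 66.7 kcal/mol in electronic energy and 63.3 kcal/mol with zero-point energy. In the 79 steps counted for this class the median correction is -2.3 kcal/mol, four in five from -3.1 kcal/mol to -1.4 kcal/mol; this step's correction lies under that range. A margin of 0.9 kcal/mol around the electronic barrier less 2.3 kcal/mol took in at least four in five of these steps: keep it for a further step. On this step the rule predicts 64.4 kcal/mol, the calculation finds 63.3 kcal/mol, 1.1 kcal/mol away, outside the margin.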